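The reactant `C1[N+:4](=[CH:2][OH:9])[CH-:5]1` is a three-membered ring made of one nitrogen and two carbons. The ring nitrogen N4 carries a formal positive charge and is drawn with a double bond to the outside carbon C2. C2 bears one hydrogen and the hydroxyl oxygen O9, and O9 holds H9. Next to N4 in the ring sits C5, a carbon with one hydrogen and a formal negative charge. The other ring carbon is a plain methylene group and takes no part.

The product `C1[N:4]([CH:2]=[O:9])[CH2:5]1` keeps the small ring, carries no formal charges, and has a formyl group on N4. Setting the two drawings side by side, O9-H9 breaks and C5-H9 forms. O9-C2 rises to a double bond, and C2-N4 drops to a single bond. The reacting atoms H9, O9, C2, N4 and C5 form a ring of five at the transition state.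

What is open? How long are the two bonds to H9 at the saddle point, how much of its change has each made, and how high is the barrier?

The data set of Grambow, Pattanaik and Green gives the saddle point and the energies at B97-D3/def2-mSVP: enthalpies in the gas phase, each side as the set optimised it. Ours, at B3LYP-D3(BJ)/def2-SVP on the set's geometries, are the bond orders (Wiberg, IAO basis), the IAO charges and any energy named at that level. The set checked that the motion of the imaginary mode fits the bonds that change, and it reports no path followed down from the saddle point. In the set the step runs the other way round, from the side told here as the product; the barrier at the set's level is counted from the set's own energies of the saddle point and of the side told here as the reactant.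

The hydroxyl bond comes in with O9-H9 at 0.98 Å in the reactant. The optimised saddle point has lengths of 1.04 Å for O9-H9 and 2.04 Å for C5-H9 at the transition state, and the new bond to carbon stands with C5-H9 at 1.09 Å in the product. On the share of change: O9-H9 has made 17% of its change in bond order at the transition state, and C5-H9 has made 17% of its change in bond order. The two skeleton bonds show an O9-C2 bond order of 1.24 and a C2-N4 bond order of 1.53. On where this picture stands between the two sides, the saddle point is early.

Does the carbon that takes up H9 hold negative charge in the calculation as it does in the drawing? C5 has a charge of -0.36 e on C5 in the reactant and a charge of -0.44 e on C5 at the transition state.

Now the energies. The computed climb is a barrier above the reactant that comes to 3.0 kcal/mol. Comparing the two sides yields a reaction energy of -59.0 kcal/mol. For the way back, the calculation has a reverse barrier of 62.0 kcal/mol above the product.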